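On seeing `O(C[CH:7]=[CH2:5])C(=O)c1cc(-c2oc(cc2)/C=C2\C(=O)NC(N2)=S)ccc1Cl.[N+:4]([O-:8])#[C:9]c1ccc(cc1)F>>C(OC(=O)c1cc(-c2ccc(/C=C3/NC(=S)NC3=O)o2)ccc1Cl)[C@H:7]1[O:8][N:4]=[C:9]([CH2:5]1)c1ccc(cc1)F`, the forecaster reasoned that the groups remote from the reacting atoms should act mainly as spectators. The drawing shows a cycloaddition of a nitrile oxide to a terminal alkene. The forecaster had the structures, the changing bonds, the method and the questions, and no number.

In the substrate the alkene belongs to an allyl ester: C5 is the terminal methylene carbon, and C7 carries the methylene group bound to the ester oxygen. The ester group stands on a chlorinated benzene ring, and that ring is joined to a furan. In the fluorophenyl nitrile oxide, C9 bears the aryl ring and is triply bonded to N4, and N4 carries O8, with a formal positive charge on N4 and a formal negative charge on O8. In the product, C5-C9 and C7-O8 are new bonds, C5-C7 is a single bond and C9-N4 is a double bond. That product holds a new five-membered ring, with one oxygen and one nitrogen side by side.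

The forecaster reasoned that both new bonds would form in one step with no intermediate. It judged that the alkene would be barely activated by its one substituent. The forecaster argued that the methylene bearing the ester oxygen would withdraw electrons only mildly. The barrier should therefore resemble that of a simple terminal alkene meeting an aryl nitrile oxide. The para-fluorophenyl group was thought to change little. The forecaster expected bending of the dipole at C9 and N4 to cost distortion energy. It reasoned that strong exothermicity and a good orbital match would keep the barrier in check. The forecaster argued that dispersion contact between the large aromatic substrate and the fluorophenyl ring should lower the electronic barrier somewhat. For the geometry, the forecaster reasoned that the carbon-carbon bond should be the further formed of the two at the transition state, with C5-C9 the shorter contact. It expected C7-O8 to be the longer contact, because of that imbalance and because of the substituent on C7.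

The origin of both geometries and energies is the neural network potential OrbMol v2. The potential aims to copy ωB97M-V/def2-TZVPD. Geometries and energies both include a correction from a small network taught on similar steps at the potential's target DFT level. Energies are gas-phase electronic energy, counted from the separated molecules. For the step as a whole, the two sides differ by an energy of reaction of -56.7 kcal/mol between the separated, relaxed molecules of both sides. For the climb to the saddle point, the calculation returns a barrier of 5.9 kcal/mol. The blind forecast of 10.0 kcal/mol for the barrier lies 4.1 kcal/mol over the calculated value. One starting conformer underlies the barrier.

The next question concerns the bonds themselves. GFN2-xTB gave charges and Wiberg bond orders. The two new bonds appear at the transition state as C5-C9 with a bond order of 0.27 at the saddle point and C7-O8 with a bond order of 0.19. Beside these stand C5-C7 with a bond order of 1.68, C9-N4 with a bond order of 2.07 and N4-O8 with a bond order of 1.39. Between the two molecules, the substrate has given up electron density at the saddle point, and the fluorophenyl nitrile oxide has taken up electron density at the saddle point.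

The distances remain. The product has a C5-C9 length of 1.50 Å in the path's last minimum and C7-O8 measuring 1.44 Å at the end of the path. The computed saddle point has C5-C9 measuring 2.16 Å. The forecast of 2.24 Å for C5-C9 is 0.08 Å longer than the calculated value. The other new bond appears in that structure as C7-O8 measuring 2.27 Å at the transition state. The guess of 2.42 Å for C7-O8 is 0.15 Å longer than the calculated value.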